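Start with what is drawn in `[H]/[N:1]=[N:2]/[C:4](N)=[CH2:6]`. C4 is the hub: it carries an amino group, a double bond to the methylene carbon C6, and a single bond to N2. N2 is doubly bonded to N1, and N1 holds one hydrogen. So the chain N1, N2, C4, C6 is a run of two double bonds joined by a single one, with an N-H end and a methylene end.

The product `N[C:4]1=[N:2][NH:1][CH2:6]1` is a small ring with the amino group still on C4. To get there, C6-N1 forms, and that is the only new bond. Inside the chain the double bonds shift. C4-C6 drops to a single bond. C4-N2 rises to a double bond. N2-N1 drops to a single bond. No bond is cut and no hydrogen moves; N1 keeps its hydrogen and C6 keeps both of its own. At the saddle point the reacting atoms form a ring of four atoms.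

Two things are open for a chemist who wants to use this step. How high is the barrier for bringing the two chain ends together? And how far does the answer depend on the level chosen for the energy?

A word on conventions comes before any number: energies are given in electronic energy at B3LYP-D3(BJ)/def2-SVP in the gas phase, unless something else is named, and a barrier is counted from the minimum at the reactant end of the path. The saddle point and the minima on both sides were optimised at that level, and each other level is a single point on those geometries.

For the ring closure the geometry's own level gives a barrier in electronic energy above the minimum at the reactant end of the path at B3LYP-D3(BJ)/def2-SVP in the gas phase that comes to 36.2 kcal/mol. Across the whole step it gives a reaction energy of 3.5 kcal/mol in electronic energy between the minima at the two ends of the path at B3LYP-D3(BJ)/def2-SVP in the gas phase.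

Next comes the first of the two other levels, which returns a barrier in electronic energy above the minimum at the reactant end of the path at M06-2X/def2-TZVP//B3LYP-D3(BJ)/def2-SVP in the gas phase that comes to 39.0 kcal/mol. As for the shift, set against B3LYP-D3(BJ)/def2-SVP, M06-2X/def2-TZVP//B3LYP-D3(BJ)/def2-SVP raises the barrier, counted from the minimum at the reactant end of the path, by 2.8 kcal/mol, both in electronic energy in the gas phase. The energy balance of the step is now a reaction energy of 1.0 kcal/mol in electronic energy between the minima at the two ends of the path at M06-2X/def2-TZVP//B3LYP-D3(BJ)/def2-SVP in the gas phase.

The remaining level yields a barrier in electronic energy above the minimum at the reactant end of the path at ωB97M-V/def2-TZVP//B3LYP-D3(BJ)/def2-SVP in the gas phase that comes to 37.3 kcal/mol. It comes with a reaction energy of 0.3 kcal/mol in electronic energy between the minima at the two ends of the path at ωB97M-V/def2-TZVP//B3LYP-D3(BJ)/def2-SVP in the gas phase. For the barrier, set against B3LYP-D3(BJ)/def2-SVP, ωB97M-V/def2-TZVP//B3LYP-D3(BJ)/def2-SVP raises the barrier, counted from the minimum at the reactant end of the path, by 1.1 kcal/mol, both in electronic energy in the gas phase.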